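What could the forecaster see, and what not? It saw a drawing and the bonds that change; no energy, no distance and no charge lay in front of it. The step on the page is `C[N+:4](=[CH2:1])[CH2-:2].c1cncc([C:6]#[CH:7])c1>>C[N:4]1[CH2:1][CH:7]=[C:6](c2cccnc2)[CH2:2]1`. The step drawn here, read from left to right, is a 1,3-dipolar cycloaddition of an azomethine ylide to an alkyne. Partner A is `[CH2:1]=[N+:4]([CH2-:2])C`, which bears C1, C2 and N4, and partner B is `[CH:7]#[C:6]c1cccnc1`, which bears C6 and C7.

Start with what the drawing itself gives. In partner A, N4 bears a methyl group and stands between the two methylene ends, C1 and C2. In partner B, C6 carries the pyridine ring, and C7 is the terminal alkyne carbon with its hydrogen. Two bonds must form, C1-C7 and C2-C6, and the atoms C1, N4, C2, C6 and C7 then make up a ring of five. The triple bond between C6 and C7 is drawn as a double bond in the product, and C1-N4 and N4-C2 are drawn as single bonds there. Three things stay hidden in that drawing: how high the barrier is, how long the forming bonds are at the saddle point, and where on the path that saddle point lies.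

The forecaster reasoned that two bare methylene ends would make the dipole reactive. It thought that the pyridine ring would polarize the triple bond. The forecaster judged that such a pair should react readily. It guessed a single figure for the climb in enthalpy above the separated molecules. The forecaster reasoned that C7 should be the more accessible and better matched end of the alkyne. It argued that the ring on C6 would hinder approach to that carbon. The forecaster expected C1-C7 to stand shorter than C2-C6 at the saddle point, and it guessed a length for each. The forecaster reasoned that the step should release a great deal of energy, since a dipole and a triple bond would give way to two sigma bonds and a stable ring. It concluded that the transition state would be early.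

How high is the climb, then? A zero has to be fixed before that can be answered: unless something else is named, barriers are counted from the separated molecules and given in enthalpy, in the gas phase, at B3LYP-D3(BJ)/def2-TZVP//B3LYP-D3(BJ)/def2-SVP. The calculation arrives at a barrier that comes to 2.0 kcal/mol above the complex of the two partners, in enthalpy at B3LYP-D3(BJ)/def2-TZVP//B3LYP-D3(BJ)/def2-SVP in the gas phase. The second figure for the same saddle point is a barrier that comes to -1.0 kcal/mol above the separated molecules, in enthalpy at B3LYP-D3(BJ)/def2-TZVP//B3LYP-D3(BJ)/def2-SVP in the gas phase. The blind forecast of 11.0 kcal/mol for the barrier in enthalpy above the separated molecules at B3LYP-D3(BJ)/def2-TZVP//B3LYP-D3(BJ)/def2-SVP in the gas phase proved 12.0 kcal/mol too high. Counted from the separated molecules this barrier is negative: the two first bind to a complex 3.0 kcal/mol below them, and the saddle point still lies below where they started.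

What lies at the far end of the path? The computed answer is a reaction energy that comes to -74.5 kcal/mol between the separate, relaxed molecules of the two sides, in enthalpy at B3LYP-D3(BJ)/def2-TZVP//B3LYP-D3(BJ)/def2-SVP in the gas phase.

Where do the forming bonds stand at the saddle point? The optimised structure has a C1-C7 distance of 2.47 Å at the transition state. The forecast of 2.25 Å for C1-C7 proved 0.22 Å too short. For the other new bond it has a C2-C6 distance of 2.67 Å. The forecast of 2.45 Å for C2-C6 proved 0.22 Å too short. The finished ring has a C1-C7 distance of 1.50 Å at the product end of the path and a C2-C6 distance of 1.51 Å.

What do the orbitals of the separate partners offer? Partner A has the HOMO of partner A at -4.2 eV at B3LYP-D3(BJ)/def2-SVP and the LUMO of partner A at 0.0 eV at B3LYP-D3(BJ)/def2-SVP. Partner B has the HOMO of partner B at -6.9 eV at B3LYP-D3(BJ)/def2-SVP and the LUMO of partner B at -1.5 eV at B3LYP-D3(BJ)/def2-SVP. Which pairing lies closer? The gap from the HOMO of partner A to the LUMO of partner B at B3LYP-D3(BJ)/def2-SVP, 2.7 eV, is smaller than the gap from the HOMO of partner B to the LUMO of partner A at B3LYP-D3(BJ)/def2-SVP, 6.9 eV.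

What does it cost to bring the partners into shape? The electronic distortion energy of partner A at B3LYP-D3(BJ)/def2-SVP in the gas phase, 3.0 kcal/mol, and that of partner B, 4.0 kcal/mol, are about the same. Against that stands an electronic interaction energy of -11.6 kcal/mol between the two distorted partners at the transition state at B3LYP-D3(BJ)/def2-SVP in the gas phase.

Does the path break into stages? The path has a single stage.

That leaves the position of the saddle point, and for this a measure is needed: charges are IAO charges and bond orders are Wiberg bond orders in the IAO basis, at B3LYP-D3(BJ)/def2-SVP. The computed structure has C1-C7 with a bond order of 0.21 at the transition state and C2-C6 with a bond order of 0.13. In the same structure stand C1-N4 with a bond order of 1.33, C7-C6 with a bond order of 2.62 and N4-C2 with a bond order of 1.40. C1-C7 has made 17% of its change in bond order, and C2-C6 has made 11% of its change in bond order. On average the two forming bonds stand at 14% of their change in bond order. The blind forecast that the transition state would be early holds: the saddle point is early.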